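A: Look at `c1cc(/[C:9](=[CH:6]/[CH:1]=[CH2:3])[CH:2]=[CH2:4])ccn1`. C9 carries the pyridyl ring and two arms: the vinyl group C2-C4, and the chain through C6 and C1 out to C3. Both ends, C3 and C4, are plain methylene carbons.
B: And in `c1cc([C:9]2=[CH:2][CH2:4][CH2:3][CH:1]=[CH:6]2)ccn1` these two ends are joined. What must change on the way?
A: C3-C4 forms, which closes a six-membered carbocycle. C3-C1 drops to a single bond, C2-C4 drops to a single bond, and C6-C9 drops to a single bond. C1-C6 rises to a double bond, and C9-C2 rises to a double bond.
B: What did the blind forecaster make of it?
A: The forecaster reasoned that a pi bond is traded for a stronger sigma bond, so the closure should release energy. It thought that the ring and some lost conjugation with the aryl group would take a part of that gain back. For the barrier the forecaster reasoned from the unsubstituted triene, and it thought that the pyridyl group on C9 might trim the value slightly. The forecaster assumed that coiling the chain until its ends meet would cost energy, and that this cost would be part of the barrier.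
B: Then we need a convention.
A: Here it is: barriers are counted from the reactant at its lowest located minimum; unless something else is named they are given in electronic energy, in the gas phase, at ωB97M-V/def2-TZVP//B3LYP-D3(BJ)/def2-SVP.
B: How high is the saddle point on that count?
A: The calculation finds a 30.0 kcal/mol barrier in electronic energy above the reactant at its lowest located minimum at ωB97M-V/def2-TZVP//B3LYP-D3(BJ)/def2-SVP in the gas phase.
B: On that height, the blind forecast of 29.0 kcal/mol for the barrier in electronic energy above the reactant at its lowest located minimum at ωB97M-V/def2-TZVP//B3LYP-D3(BJ)/def2-SVP in the gas phase was 1.0 kcal/mol too low, which counts as a hit. Is there a second starting point?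
A: Yes, the end of the path itself, which leaves a 27.7 kcal/mol barrier in electronic energy above the minimum at the reactant end of the path at ωB97M-V/def2-TZVP//B3LYP-D3(BJ)/def2-SVP in the gas phase.
B: And the product side?
A: The closure has a reaction energy in electronic energy between the separate, relaxed molecules of the two sides at ωB97M-V/def2-TZVP//B3LYP-D3(BJ)/def2-SVP in the gas phase that comes to -21.1 kcal/mol. The blind forecast of -16.0 kcal/mol for the reaction energy in electronic energy between the separate, relaxed molecules of the two sides at ωB97M-V/def2-TZVP//B3LYP-D3(BJ)/def2-SVP in the gas phase was 5.1 kcal/mol too high.
B: What do other levels say for the same geometries?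
A: Side by side: keeping the structures of the saddle point and of the minima on both sides as B3LYP-D3(BJ)/def2-SVP gave them, the barrier in electronic energy above the reactant at its lowest located minimum in the gas phase is 27.5 kcal/mol at B3LYP-D3(BJ)/def2-SVP, 28.3 kcal/mol at B3LYP-D3(BJ)/def2-TZVP, 30.0 kcal/mol at M06-2X/def2-TZVP, 29.9 kcal/mol at ωB97X-D/6-311+G(d,p) and 30.0 kcal/mol at ωB97M-V/def2-TZVP.
B: And a polar medium?
A: In the one model, going from the gas phase to a conductor-like polarizable continuum model of acetonitrile at B3LYP-D3(BJ)/def2-SVP, in electronic energy, moves the barrier, counted from the reactant at its lowest located minimum, by 0.3 kcal/mol, which counts as about the same. In the other, going from the gas phase to the SMD (solvation model based on density) continuum model of acetonitrile at B3LYP-D3(BJ)/def2-SVP, in electronic energy, lowers the barrier, counted from the reactant at its lowest located minimum, by 1.2 kcal/mol.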